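`O=C(c1cccc([C:7]#[N+:9][S-:1])c1)C(F)(F)F.[CH2:3]=[CH2:6]`

As drawn, C7 carries an aryl ring and is triply bonded to N9, N9 bears a positive formal charge, and S1 a negative one. The two carbons of the partner, C3 and C6, carry only hydrogen. Ethylene, `[CH2:3]=[CH2:6]`, is the partner in both reactions. The step has to make two new bonds, C7-C3 and S1-C6. C3-C6 drops to a single bond, and C7-N9 is drawn double in the product. The product carries a five-membered ring.

What is changed? In `O=C(c1cccc([C:7]#[N+:9][S-:1])c1)C(F)(F)F` the aryl ring bears a trifluoroacetyl group, in `Cc1cccc([C:7]#[N+:9][S-:1])c1` a methyl group. The group stands meta to the ring carbon that holds C7: on no atom that gains or loses a bond, and on no neighbour of one. What could it do from there?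

The forecaster reasoned that a meta group would pass on only an inductive pull through the ring bonds. It assumed that the trifluoroacetyl group would withdraw electrons strongly and that the methyl group would donate weakly. The forecaster reasoned that withdrawal would weaken the interaction of the filled dipole orbital with the empty alkene orbital, and that it would strengthen the reverse interaction. The forecaster expected both effects to be small and to pull in opposite directions. It also expected the distortion of the dipole and the alkene to be essentially the same in both members. The forecaster concluded that the two barriers would be very close, with the trifluoroacetyl member marginally the lower.

What follows is electronic energy at ωB97M-V/def2-TZVP on geometries from B3LYP-D3(BJ)/def2-SVP in the gas phase wherever nothing else is named, with each barrier counted from the separated molecules. On the pair of barriers: the blind forecast that the two barriers would come out about the same does not hold: the barrier in electronic energy above the separated molecules at ωB97M-V/def2-TZVP//B3LYP-D3(BJ)/def2-SVP in the gas phase for the trifluoroacetyl member, 6.9 kcal/mol, is lower than that for the methyl member, 8.3 kcal/mol. The blind forecast of 0.5 kcal/mol for the gap between the two barriers in electronic energy above the separated molecules at ωB97M-V/def2-TZVP//B3LYP-D3(BJ)/def2-SVP in the gas phase came out 0.9 kcal/mol too small.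

What does the one change do, then, read from one member to the other? In the calculation, the barrier in electronic energy above the separated molecules at ωB97M-V/def2-TZVP//B3LYP-D3(BJ)/def2-SVP in the gas phase of the methyl member lies 1.4 kcal/mol above that of the trifluoroacetyl member.

What has to be known next is how each transition state is built. Charges are IAO charges and bond orders are Wiberg bond orders in the IAO basis, at B3LYP-D3(BJ)/def2-SVP. How far along the path does each one stand? The transition state is early in both members.

The aryl ring stands on C7. The next bond to ask about is C7-C3, then S1-C6, and with them the charges on C7, S1, C3 and C6. Set side by side, the two members are about the same in the share of its change in bond order that C7-C3 has made, the share of its change in bond order that S1-C6 has made, the charge on C7, the charge on S1, the charge on C3 and the charge on C6, all at the transition state.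

Where does the step end? The reaction energy in electronic energy between the separate, relaxed molecules of the two sides at ωB97M-V/def2-TZVP//B3LYP-D3(BJ)/def2-SVP in the gas phase for the trifluoroacetyl member, -55.8 kcal/mol, is lower than that for the methyl member, -52.6 kcal/mol.

One question remains: how far do the barriers hang on the method? With the method used for the geometries, the barrier in electronic energy above the separated molecules at B3LYP-D3(BJ)/def2-SVP in the gas phase for the trifluoroacetyl member, 2.6 kcal/mol, is lower than that for the methyl member, 4.0 kcal/mol.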